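Two new bonds have to be made in `c1ccc(-[c:4]2[cH:2][cH:8]o[cH:7]2)cc1.FC[CH:5]=[O:6]>>FC[C@H:5]1[C@@H:8]2O[C@@H:7]([C:4](c3ccccc3)=[CH:2]2)[O:6]1`: C8-C5 and C7-O6. No bond breaks as drawn. Instead, C5-O6 drops to a single bond, C8-C2 and C4-C7 each drop to a single bond, and C2-C4 rises to a double bond. C7 and C8 are the two ring carbons bonded to the ring oxygen, the phenyl group stands on C4, and the fluoromethyl group stands on C5.

As drawn, from left to right, this step is a hetero-Diels-Alder reaction of a diene with a heterodienophile.

In the calculation the transition state is endo, and its reacting atoms form a ring of six atoms. Before I plan around this step, I want to know how high the climb is. And when somebody quotes the barrier, which number do they mean, and how far apart do the candidates lie?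

A number needs a setting. The setting, unless another is named: electronic energy, ωB97M-V/def2-TZVP//B3LYP-D3(BJ)/def2-SVP, the gas phase, with a barrier measured from the separated molecules. Here the calculation gives a barrier that comes to 19.4 kcal/mol above the separated molecules, in electronic energy at ωB97M-V/def2-TZVP//B3LYP-D3(BJ)/def2-SVP in the gas phase.

Now take the same saddle point in other kinds of energy. Counting zero-point energy, the step has a barrier that comes to 21.6 kcal/mol above the separated molecules, in electronic energy with zero-point energy at ωB97M-V/def2-TZVP//B3LYP-D3(BJ)/def2-SVP in the gas phase. The enthalpy of activation is the difference in enthalpy between the saddle point and the separated molecules, the heat taken up at constant pressure in reaching the top. In enthalpy, the step shows a barrier that comes to 20.6 kcal/mol above the separated molecules, in enthalpy at ωB97M-V/def2-TZVP//B3LYP-D3(BJ)/def2-SVP in the gas phase. Free energy brings a barrier that comes to 35.1 kcal/mol above the separated molecules, in free energy (harmonic, 1 atm) at ωB97M-V/def2-TZVP//B3LYP-D3(BJ)/def2-SVP in the gas phase. With the low modes handled the other way, the figure is a barrier that comes to 35.6 kcal/mol above the separated molecules, in free energy (low modes after Grimme, 1 atm) at ωB97M-V/def2-TZVP//B3LYP-D3(BJ)/def2-SVP in the gas phase. The standard state comes next. For the harmonic treatment, that choice gives a barrier that comes to 33.2 kcal/mol above the separated molecules, in free energy (harmonic, 1 M) at ωB97M-V/def2-TZVP//B3LYP-D3(BJ)/def2-SVP in the gas phase. For the low-mode treatment, it gives a barrier that comes to 33.7 kcal/mol above the separated molecules, in free energy (low modes after Grimme, 1 M) at ωB97M-V/def2-TZVP//B3LYP-D3(BJ)/def2-SVP in the gas phase.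

Now keep the structures and the electronic energy, and let only the method vary. Keeping the structures of the saddle point and of the minima on both sides as B3LYP-D3(BJ)/def2-SVP gave them, the barrier in electronic energy above the separated molecules in the gas phase is 17.4 kcal/mol at B3LYP-D3(BJ)/def2-SVP, 21.4 kcal/mol at B3LYP-D3(BJ)/def2-TZVP, 13.7 kcal/mol at PBE0-D3(BJ)/def2-SVP, 22.2 kcal/mol at ωB97X-D/def2-TZVP and 19.4 kcal/mol at ωB97M-V/def2-TZVP. Each of these can also be read against the level that produced the geometries. With a change of basis set, set against B3LYP-D3(BJ)/def2-SVP, B3LYP-D3(BJ)/def2-TZVP//B3LYP-D3(BJ)/def2-SVP raises the barrier, counted from the separated molecules, by 4.0 kcal/mol; both barriers are in electronic energy in the gas phase. With a change of functional, set against B3LYP-D3(BJ)/def2-SVP, PBE0-D3(BJ)/def2-SVP//B3LYP-D3(BJ)/def2-SVP lowers the barrier, counted from the separated molecules, by 3.7 kcal/mol; both barriers are in electronic energy in the gas phase. With functional and basis set both changed, set against B3LYP-D3(BJ)/def2-SVP, ωB97X-D/def2-TZVP//B3LYP-D3(BJ)/def2-SVP raises the barrier, counted from the separated molecules, by 4.8 kcal/mol; both barriers are in electronic energy in the gas phase.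

Where does the step lead? The step has a 9.1 kcal/mol reaction energy between the minima at the two ends of the path, in electronic energy at B3LYP-D3(BJ)/def2-SVP in the gas phase. It has a 3.6 kcal/mol reaction energy between the minima at the two ends of the path, in electronic energy at ωB97M-V/def2-TZVP//B3LYP-D3(BJ)/def2-SVP in the gas phase.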